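`C[Si](C)(C)[C-:5]([CH:7]=[CH2:2])[N+:6](C)=[CH2:4]>>C[Si](C)(C)[C:5]1=[CH:7][CH2:2][CH2:4][N:6]1C`

`C[N+:6]([C-:5](F)[CH:7]=[CH2:2])=[CH2:4]>>C[N:6]1[C:5](F)=[CH:7][CH2:2][CH2:4]1`

Read from left to right, both reactions drawn here are of one class: each is a 1,5-electrocyclisation of a C-vinyl azomethine ylide.

In both reactions the reactant is built on the same open chain of five atoms, C4, N6, C5, C7 and C2, with a methyl group on N6. C4 is a methylene end, joined to N6 by a double bond. N6 bears the formal positive charge and C5 the formal negative charge. C5 is bonded to C7, and C7 carries a double bond to C2, the other methylene end. The two ends of the chain bond to each other: C4-C2 forms, and no bond breaks. In the same step N6-C4 drops to a single bond, C7-C2 drops to a single bond, and C5-C7 rises to a double bond. The one group that is changed stands on C5: the trimethylsilyl member carries a trimethylsilyl group there, the fluoro member a fluorine atom. C5 is the middle atom of the chain, two bonds from each end of the new bond, and it keeps the same three neighbours across the arrow. The products are neutral five-membered rings of N6, C5, C7, C2 and C4, with the methyl group on N6 and the changed group on C5.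

Which barrier is the lower is said only for gaps over 1.0 kcal/mol; the two barriers have the same kind of zero: the reactant at its lowest located minimum; the geometries come from B3LYP-D3(BJ)/def2-SVP for both kinds of energy, the harmonic frequencies from the same level; every barrier below is computed at B3LYP-D3(BJ)/def2-SVP in the gas phase; 298.15 K and 1 atm, ideal gas, are the conditions of the free energies.

In electronic energy one finds a barrier of 9.2 kcal/mol for the trimethylsilyl member and of 10.3 kcal/mol for the fluoro member, a gap of 1.1 kcal/mol with the trimethylsilyl member as the lower.

The trimethylsilyl member's barrier stands at 8.6 kcal/mol and the fluoro member's at 10.4 kcal/mol in free energy, a gap of 1.8 kcal/mol with the trimethylsilyl member as the lower.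

Going from electronic energy to free energy, the barrier of the trimethylsilyl member moves by -0.6 kcal/mol, that of the fluoro member by +0.1 kcal/mol; the gap, the fluoro member's barrier less the trimethylsilyl member's, goes from +1.1 kcal/mol to +1.8 kcal/mol: a move of 0.7 kcal/mol.

Across 123 counted pairs of 79 reactions in this class, by size, the median move is 0.3 kcal/mol for a barrier and 0.3 kcal/mol for a gap, and eight gaps of ten move by 0.6 kcal/mol or less; counted over the 61 pairs whose gap is called in electronic energy: the same order in free energy in 58, the other order in none, too close to call in 3; the count takes in this pair too.

Should a further pair of this class come up, the gap in free energy is estimated as the gap in electronic energy, plus or minus 0.6 kcal/mol in eight cases of ten; a barrier by itself moves by 0.3 kcal/mol in the median, no further than a gap (0.3 kcal/mol); the 0.6 kcal/mol comes from the spread of the gaps' moves and says nothing of the error of the harmonic treatment.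

This pair's gap moves by 0.7 kcal/mol, beyond the allowance of 0.6 kcal/mol; the pair's order holds: the trimethylsilyl member has the lower barrier in electronic energy and in free energy.

How often such an estimate holds was counted on some computed cases of the class; for further cases it may hold less often.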